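Which bonds have to be made and broken in `[N-:8]=[N+:2]=[O:4].CC(=O)OC[C:9]1=[CH:6]CCC1>>CC(=O)OC[C@:9]12CCC[C@H:6]1[N:8]=[N:2][O:4]2`?

Two new bonds have to be made, O4-C9 and N8-C6, and no bond is broken outright: every atom of both molecules stays in the product.

As drawn, from left to right, this step is a 1,3-dipolar cycloaddition of nitrous oxide to an alkene.

Let us read the two molecules one at a time. Nitrous oxide is a chain of three atoms, N8, N2 and O4, with N2 in the middle. As drawn, N2 carries a formal positive charge, the end atom N8 carries a formal negative charge, and O4 has no formal charge. N2 has a double bond to each neighbour.

The other molecule is a cyclopentene, a carbon ring of five atoms with one double bond, C9-C6. C6 bears a single hydrogen. C9 bears no hydrogen: its group outside the ring is a methylene, and that methylene carries the oxygen of an acetate ester. The other three ring atoms are methylene groups, which link C6 back round to C9. The ester group stands one carbon away from C9, and none of its atoms is a reacting atom.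

The two ends of the chain bond to the two ends of the double bond: O4 bonds to C9, the carbon with the ester arm, and N8 bonds to C6, the carbon with the hydrogen. C9-C6 drops to a single bond. O4-N2 drops to a single bond. N8-N2 is drawn as a double bond on both sides of the arrow. At the saddle point, N8, N2, O4, C9 and C6 form a ring of five atoms.

The product holds a new five-membered ring of two carbons, two nitrogens and one oxygen, fused to the carbon ring. C9 now bears O4, C6 bears N8 and its hydrogen, and the formal charges are gone.

B3LYP-D3(BJ)/def2-SVP, gas phase, for energies, geometries and harmonic frequencies alike; in this class two molecules meet at the saddle point, and both barriers count from the separated molecules.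

Added here is the change in zero-point energy, the energy that a molecule's vibrations keep even at absolute zero.

This reaction's barrier: 19.5 kcal/mol in electronic energy, 20.4 kcal/mol with zero-point energy; the correction is +0.9 kcal/mol.

In the 76 reactions counted for this class the median correction is +0.8 kcal/mol, four in five from +0.5 kcal/mol to +1.1 kcal/mol.

What to try on a further reaction of the class: add 0.8 kcal/mol, allow a margin of 0.3 kcal/mol; at least four cases in five stayed inside that.

Here: 19.5 kcal/mol plus 0.8 kcal/mol makes 20.3 kcal/mol, against 20.4 kcal/mol computed: 0.1 kcal/mol apart, inside the margin.

How often such an estimate holds was counted on some computed cases of the class; for further cases it may hold less often.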